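I read the structures before anything else. The alkene is `C=CC` in both members, with labels `C[CH:9]=[CH2:3]`. C3 is the methylene end. C9 bears a methyl group. The other reactant is `C[O:4][CH3:7]` in the methyl member and `ON[O:4][CH3:7]` in the hydroxyamino member. C7 is a methyl carbon bonded to O4. The one thing that varies is the second group on O4. That group sits directly on an atom that gives up one bond and takes on another.

I list the bonds. C7-C9 forms. O4-C3 forms. C7-O4 breaks. C9-C3 drops to a single bond. The reacting atoms make a ring of four atoms at the transition state. The products are `COCC(C)C` and `CC(C)CONO`.

What would one say from the drawings alone? The forecaster reasoned that moving a methyl group inside such a ring is costly, so both barriers should be high. The forecaster thought a plain ether oxygen would carry its growing negative charge poorly and would attack C3 poorly. The forecaster argued that the nitrogen on O4 would pull density away, weaken the bond to C7 and steady that charge. It reasoned that the neighbouring nitrogen lone pair would also make O4 a more willing donor toward C3. The forecaster expected the hydroxyamino member to have the lower barrier, by a moderate margin, since the group was thought to act through the oxygen and not on the migrating carbon itself.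

Now I need energies, and a convention for them: what follows is electronic energy at B3LYP-D3/TZVP in the gas phase wherever nothing else is named, with each barrier counted from the separate reactants, each as the data set optimised it on its own. The energies are the RGD1 data set's own, at B3LYP-D3/TZVP; the set assigned each saddle point to its reaction with a trained classifier and reports no path followed from any of them at a DFT level; bond orders and charges are ours, at B3LYP-D3(BJ)/def2-SVP on the data set's geometries. On which member: the blind forecast that the hydroxyamino member would have the lower barrier holds: the barrier in electronic energy at B3LYP-D3/TZVP in the gas phase (above the separate reactants, each as the data set optimised it on its own) for the methyl member, 78.1 kcal/mol, is higher than that for the hydroxyamino member, 70.1 kcal/mol. As for the size of the gap, the blind forecast of 4.0 kcal/mol for the gap by which the hydroxyamino member would lie below the other, both barriers taken in electronic energy at B3LYP-D3/TZVP in the gas phase (above the separate reactants, each as the data set optimised it on its own), came out 4.0 kcal/mol too small. I write the difference down plainly: the barrier in electronic energy at B3LYP-D3/TZVP in the gas phase (above the separate reactants, each as the data set optimised it on its own) of the hydroxyamino member lies 8.0 kcal/mol below that of the methyl member.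

Next, the two product sides. In the calculation, the reaction energy in electronic energy at B3LYP-D3/TZVP in the gas phase (between the molecules of the two sides, each as the data set optimised it on its own) for the methyl member, -24.5 kcal/mol, and that for the hydroxyamino member, -24.2 kcal/mol, are about the same.

Now the saddle points, bond by bond. The group stands on O4. I ask about the breaking bond of O4: C7-O4 at the transition state of the hydroxyamino member, 2.15 Å, is longer than that bond at the transition state of the methyl member, 1.95 Å. Then the new bond of O4: O4-C3 at the transition state of the methyl member, 1.64 Å, is shorter than C3-O4 at the transition state of the hydroxyamino member, 1.98 Å. Then the carbon-carbon contact: C7-C9 at the transition state of the methyl member, 2.51 Å, is longer than C9-C7 at the transition state of the hydroxyamino member, 2.34 Å.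

Lengths are one measure. For the other I fix a term: by bond order is meant the Wiberg bond order in the IAO basis, at B3LYP-D3(BJ)/def2-SVP on the data set's geometries. Within the methyl member, at the transition state of the methyl member, O4-C3 is further along than C7-C9. Within the hydroxyamino member, C9-C7 and C3-O4 are about equally far along at the transition state of the hydroxyamino member, and at the transition state of the hydroxyamino member, C3-O4 is less advanced than C7-O4. Averaged over the bonds, the mean share of their change in bond order that the three forming and breaking bonds have made at the transition state of the methyl member, 54%, is larger than that at the transition state of the hydroxyamino member, 47%. On evenness, the synchronicity at the transition state of the methyl member, 0.89, and that at the transition state of the hydroxyamino member, 0.88, are about the same. On position, the transition state is central in both members.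

Which distance at the transition state goes with the barrier in this pair?

In this pair the lower barrier in electronic energy at B3LYP-D3/TZVP in the gas phase goes with the longer C7-O4 distance at the transition state.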